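A: How high is the barrier in this molecule?

B: Begin with the drawing: `c1c(-c2[nH]c3[c:1]([c:7](-[c:5]4[c:11](-[c:8]5[o:9]cc[cH:2]5)[n:3]c(-c5ccc(O)cc5)[nH:10]4)[cH:12]cn3)[cH:6]2)cccc1`.

A: I see the bond C5-C7 joining an imidazole ring to the pyridine ring of a pyrrolopyridine.

B: What happens here is a turn around the bond that joins two aromatic rings, through the plane.

A: Which groups sit beside that bond?

B: Around C5-C7, N10 bears a hydrogen, C11 bears an aryl ring, C12 bears a hydrogen and C1 belongs to a fused ring. The ring on C11 is a furan, attached through C8. The imidazole also carries a hydroxyphenyl group, and the fused five-membered ring carries a phenyl group.

A: Where do your numbers come from?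

B: The coordinates and energies rest on the neural network potential OrbMol v2.

A: The drawing leaves the path open. Which atoms meet when the rings pass?

B: In the flat form C11 lines up with C12, and N10 with C1.

A: Does the furan ring stay put during the passage?

B: A turn about C11-C8 comes with the motion.

A: How do the two ring planes sit along the way?

B: The angle between the two ring planes reads 3° at the top, against about 40° at the outset and about 40° at the finish. At the top the dihedral angle C11-C5-C7-C1 comes to 175°. C5-C7 is 1.46 Å at all three points.

A: And the angle at C5?

B: At the top the angle C11-C5-C7 comes to 133°; it is 135° at the outset and 136° at the finish.

A: Which contacts appear at the top?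

B: On the edge where C11 faces C12, the closest contact at the top is O9···H12 at 2.38 Å. On the edge where N10 faces C1, the closest contact at the top is H10···H6 at 1.83 Å.

A: What level of theory stands behind these geometries?

B: The potential imitates ωB97M-V in def2-TZVPD.

A: Then back to my first question. What do the energies say?

B: Gas-phase electronic energy is meant, counted from the first minimum. The passage costs a barrier of 4.1 kcal/mol. The path was followed from a single starting conformer. The end lies at 0.1 kcal/mol against the start, which counts as level.

A: What about the passage along the other edge?

B: The passage with C11 facing C1 was not computed.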